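For `N[C:1](O)=[CH2:5].O=[CH:9]O>>N[CH:1](O)[CH2:5][C:9](=O)O`, with C5-C9 and C1-H9 to be made and C9-H9 to be broken, how far does the barrier move between the two kinds of calculation, and what do I allow for on a next step of this sort?

Sorted by what happens to the bonds, this step stands with steps that start from two molecules, from a public data set, recomputed alike, in which likewise a carbon-carbon bond forms, a carbon-hydrogen bond forms, a carbon-hydrogen bond breaks and a carbon-carbon double bond becomes a single bond. The class takes in which changing bonds share an atom and leaves out all else in a structure; in size the members go up to 10 non-hydrogen atoms.

Take the two molecules one at a time. One is an enol: C1 carries an amino group and a hydroxyl group and is double-bonded to C5, a methylene end. The other is formic acid: C9 carries a doubly bonded oxygen, a hydroxyl group and H9. The two ends of the carbon-carbon double bond receive different partners. C5 takes C9, so the new C5-C9 bond joins the two molecules. C1 takes H9 from C9: C9-H9 breaks and C1-H9 forms. C1-C5 drops to a single bond. At the saddle point the reacting atoms C1, C5, C9 and H9 form a ring of four atoms. The product is one open chain of three carbons: C1 now bears the former H9 beside its amino and hydroxyl groups, and C9, with C5 in the place of H9, is the carbon of a carboxylic acid group.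

On geometries from B3LYP-D3(BJ)/def2-SVP throughout: electronic energies in the gas phase, with barriers from the separated molecules. -4.5 kcal/mol: by so much this step's barrier moves from B3LYP/def2-SVP, 45.1 kcal/mol, to B3LYP-D3(BJ)/def2-SVP, 40.6 kcal/mol. The class's own record, 86 steps computed alike: a median move of -5.7 kcal/mol, eight of ten from -7.4 kcal/mol to -4.2 kcal/mol: this step lies inside that span. For a next step computed alike expect the barrier at B3LYP-D3(BJ)/def2-SVP within 1.7 kcal/mol of its barrier at B3LYP/def2-SVP plus the class's median: of the steps counted, eight of ten or more bear that out. Taken as it is, this step's barrier at B3LYP/def2-SVP misses the one at B3LYP-D3(BJ)/def2-SVP by 4.5 kcal/mol; the class's median added gives a sum of 39.4 kcal/mol, 1.2 kcal/mol away: within the allowance. This step belongs to the 86 steps counted.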